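How far along its path does the saddle point of this step lie, and where does that place it among the steps of its class?

At the reactant end of the path, before any bond has started to change, two partners stand unbonded to each other: the carbene `F[C]F` and the alkyne `C#CC(C)(C)c1cc(F)cc(F)c1`. With the reacting atoms labelled, the reaction as drawn is `[F:3][C:9][F:2].CC(C)(c1cc(F)cc(F)c1)[C:6]#[CH:8]>>CC(C)(c1cc(F)cc(F)c1)[C:6]1=[CH:8][C@:9]1([F:3])[F:2]`. As drawn, from left to right, this step is an addition of a singlet carbene to an alkyne (a cyclopropene forms).

The carbene is difluorocarbene. Its carbon, C9, is bonded to F3 and F2 and to nothing else, and it carries no hydrogen. The alkyne is a terminal one, and its triple bond joins C8 and C6. C8 stands at the end of the chain and bears one hydrogen atom. C6 bears no hydrogen, and its one substituent is a quaternary carbon. That quaternary carbon sits next to the triple bond and carries two methyl groups and a phenyl ring. The ring in turn holds two fluorine atoms, each meta to the point of attachment. The two ends of the triple bond therefore differ as drawn: C8 carries a hydrogen atom, and C6 carries a carbon with no hydrogen on it.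

Now to what changes between the two sides of the arrow. Two bonds form, and both of them run from C9: C9-C8 is one new bond, and C9-C6 is the other. C8-C6 is drawn as a triple bond in the alkyne and as a double bond in the product. No bond is drawn as breaking. F3 and F2 stay on C9, the hydrogen atom stays on C8, and the quaternary carbon stays on C6, with its methyl groups and its phenyl ring unchanged as drawn.

The product is `CC(C)([C:6]1=[CH:8][C:9]1([F:3])[F:2])c1cc(F)cc(F)c1`. It holds a three-membered ring made up of C9, C8 and C6, with the double bond inside the ring. In this ring C9 is bonded to four atoms: F3, F2, C8 and C6. The product contains every atom of the two partners, and no fragment leaves.

At B3LYP-D3(BJ)/def2-SVP in the gas phase: electronic energies, counted from the complex of the two partners; a bond's progress is the share made of its change in Wiberg bond order between the path's two ends. 10.0 kcal/mol is the barrier, -53.3 kcal/mol the reaction energy. The saddle point has C9-C8 at 2.50 Å (bond order 0.35) and C9-C6 at 1.96 Å (bond order 0.40). The 83 steps of its class, computed alike, have a median of 25% for how far the two forming bonds have come at the saddle point, and eight of ten lie between 19% and 36%; here it is 36% on the mean: this step lies at the upper edge of that span, within a point of its end. These steps split at their median reaction energy, -66.5 kcal/mol: the more downhill half has its saddle points at a median of 25%, the other half at 28%: in this class the bonds have come less far at the saddle points of the more downhill steps; this step is of the less downhill half. Its class beside two others computed alike, in the order of their median reaction energies; each gives that median and the median of how far the bonds have come at the saddle points: this step's class, 83 steps: -66.5 kcal/mol, 25%; a [4+2] cycloaddition of an alpha-oxoketene with a carbonyl compound to a 1,3-dioxin-4-one, 91 steps: -23.1 kcal/mol, 24%; a loss of carbon monoxide from a pyrrole-2,3-dione to an imidoylketene, 128 steps: +37.8 kcal/mol, 74%. Eight of ten or more of the steps of this step's class keep within 11 points of its median; allow for as much on a next step of the class; less far the more downhill that next step is. At the more reliable ωB97M-V/def2-TZVP the median reaction energy for the loss of carbon monoxide from a pyrrole-2,3-dione to an imidoylketene would be about +29 kcal/mol in place of +37.8 kcal/mol.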